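How far can the structures alone take you on this step, `CC[C:4](=[O:3])[CH:6]=[C:5]=[O:1].[CH:9]#[CH:7]>>CC[c:4]1[o:3][cH:9][cH:7][c:5](=[O:1])[cH:6]1`, when you ask for its barrier and for the look of its transition state?

The forecaster reasoned straight from the structures that the ketene carbon C5 would be the most reactive site, because the cumulated carbonyl should leave it electron poor. It expected the alkyne electrons to add to C5, and C5-C7 would then be well advanced at the saddle point. It reasoned that oxygen would be a weaker partner for an unpolarized alkyne carbon, so O3-C9 should remain long at the saddle point. The forecaster concluded that a saddle point with one bond advanced and the other barely begun would sit central on the path. The forecaster argued that acetylene would be a poor partner with a stiff triple bond, and it reasoned that the high reactivity of the ketene would hold the climb in check.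

Now let us read the drawing together, before any number comes in. As drawn, from left to right, this step is a [4+2] cycloaddition of an alpha-oxoketene with an alkyne to a 4H-pyran-4-one. Partner A is `CC[C:4](=[O:3])[CH:6]=[C:5]=[O:1]`, which bears O1, O3, C4, C5 and C6, and partner B is `[CH:9]#[CH:7]`, which bears C7 and C9. In partner A, C4 carries the ethyl group and the ketone oxygen O3, and C6 links C4 to the ketene carbon C5, which carries O1. The atoms O3, C4, C6 and C5 make a chain of four, and its two ends take up the two carbons of acetylene: C9 goes to O3 and C7 goes to C5. Two bonds form, O3-C9 and C5-C7. The product is a six-membered ring that holds one oxygen. Within the chain, O3-C4 drops to a single bond, C4-C6 rises to a double bond and C6-C5 drops to a single bond, while in the acetylene the C9-C7 triple bond drops to a double bond.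

Does the path stop anywhere on the way? Along the path the bonds change in one stage.

Let us look at the saddle point next. The optimised structure has C5-C7 measuring 2.11 Å at the transition state, and the forecast of 2.05 Å for C5-C7 came out 0.06 Å too short, which counts as a hit. The other new bond comes with O3-C9 measuring 2.17 Å. The forecast of 2.55 Å for O3-C9 came out 0.38 Å too long. For comparison, the finished ring has C5-C7 measuring 1.47 Å at the product end of the path and O3-C9 measuring 1.35 Å.

How far have the bonds come in electronic terms? Here the bond orders are of Wiberg's kind, in the IAO basis and the charges are IAO charges, at B3LYP-D3(BJ)/def2-SVP. The two new bonds show a C5-C7 bond order of 0.31 at the transition state and an O3-C9 bond order of 0.20. For the bonds already present in partner A, the same structure has a C4-C6 bond order of 1.21, an O3-C4 bond order of 1.62 and a C6-C5 bond order of 1.46. The triple bond of partner B stands at a C9-C7 bond order of 2.56. C5-C7 stands at 30% of its change in bond order, and O3-C9 stands at 17% of its change in bond order. On average the two forming bonds stand at 23% of their change in bond order. The saddle point also carries a synchronicity of 0.72 at the transition state. On where it sits along the path, the blind forecast that the transition state would be central does not hold: the transition state is early.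

Which way does charge travel between the two molecules? Partner B has given up 0.11 e of charge at the transition state, and partner A has taken up 0.11 e of charge at the transition state. The frontier orbitals belong beside that: the gap from the HOMO of partner A to the LUMO of partner B at B3LYP-D3(BJ)/def2-SVP, 8.0 eV, is larger than the gap from the HOMO of partner B to the LUMO of partner A at B3LYP-D3(BJ)/def2-SVP, 6.3 eV.

That leaves the energies. In what comes now, the level is ωB97M-V/def2-TZVP//B3LYP-D3(BJ)/def2-SVP in the gas phase and the energies are given in electronic energy, unless something else is named; a barrier is counted from the complex of the two partners. The whole step brings a reaction energy of -54.0 kcal/mol in electronic energy between the minima at the two ends of the path at ωB97M-V/def2-TZVP//B3LYP-D3(BJ)/def2-SVP in the gas phase. What does it cost to bend the two molecules into shape? The electronic distortion energy of partner B at B3LYP-D3(BJ)/def2-SVP in the gas phase, 8.2 kcal/mol, is smaller than that of partner A, 15.7 kcal/mol. Against that cost stands an electronic interaction energy of -9.0 kcal/mol between the two distorted partners at the transition state at B3LYP-D3(BJ)/def2-SVP in the gas phase. Turning to the climb itself, keeping the structures of the saddle point and of the minima on both sides as B3LYP-D3(BJ)/def2-SVP gave them, the barrier in electronic energy above the complex of the two partners in the gas phase is 20.5 kcal/mol at B3LYP-D3(BJ)/def2-SVP, 21.3 kcal/mol at B3LYP/6-31G(d), 26.8 kcal/mol at M06-2X/6-311+G(d,p), 20.9 kcal/mol at PBE0-D3(BJ)/def2-TZVP and 26.6 kcal/mol at ωB97M-V/def2-TZVP. The blind forecast of 26.0 kcal/mol for the barrier in electronic energy above the complex of the two partners at ωB97M-V/def2-TZVP//B3LYP-D3(BJ)/def2-SVP in the gas phase came out 0.6 kcal/mol too low, which counts as a hit.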